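Reading this as a synthetic chemist, I start with the drawings. The diene `[CH2:3]=[CH:7]/[CH:2]=[CH:4]/C` has a methyl group on C4, and its other end, C3, is a bare methylene. The aldehyde partner is `CCOCC=O` in the ethoxy member and `CN(C)C(=O)CC=O` in the dimethylcarbamoyl member. The ethoxy reaction as drawn is `C/[CH:4]=[CH:2]/[CH:7]=[CH2:3].CCOC[CH:6]=[O:5]>>CCOC[C@@H:6]1[CH2:3][CH:7]=[CH:2][C@@H:4](C)[O:5]1`, and the dimethylcarbamoyl member is drawn the same way with its own aldehyde. C3-C6 forms and C4-O5 forms, while C6-O5, C3-C7 and C2-C4 drop to single bonds and C7-C2 rises to a double bond. The product ring has six atoms, one of them oxygen.

The changed group sits on no reacting atom. C6 carries a methylene carbon, and that carbon bears either the ethoxy oxygen or the amide carbonyl. From the structures one would expect the ether oxygen to withdraw electrons only moderately through one saturated carbon. The forecaster reasoned that the amide carbonyl would make C6 more electrophilic through induction and through-bond polarization. It reasoned that the amide group could also offer extra attractive contact to the approaching diene. The forecaster concluded that the dimethylcarbamoyl member would have the lower barrier, and it expected the distance of the group from C6 to limit the gap.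

The setting, unless another is named: electronic energy, ωB97M-V/def2-TZVP//B3LYP-D3(BJ)/def2-SVP, the gas phase, with a barrier measured from the separated molecules. On the direction of the effect, the blind forecast that the dimethylcarbamoyl member would have the lower barrier holds: the barrier in electronic energy above the separated molecules at ωB97M-V/def2-TZVP//B3LYP-D3(BJ)/def2-SVP in the gas phase for the dimethylcarbamoyl member, 20.2 kcal/mol, is lower than that for the ethoxy member, 22.5 kcal/mol. The blind forecast of 1.5 kcal/mol for the gap by which the dimethylcarbamoyl member would lie below the other, both barriers taken in electronic energy above the separated molecules at ωB97M-V/def2-TZVP//B3LYP-D3(BJ)/def2-SVP in the gas phase, came out 0.8 kcal/mol too small, which counts as a hit. Read from one member to the other, the barrier in electronic energy above the separated molecules at ωB97M-V/def2-TZVP//B3LYP-D3(BJ)/def2-SVP in the gas phase of the ethoxy member lies 2.3 kcal/mol above that of the dimethylcarbamoyl member.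

Now the two transition states, each with its reacting atoms in a ring of six and each exo. Bond orders are Wiberg bond orders in the IAO basis, at B3LYP-D3(BJ)/def2-SVP. The change stands one carbon away from C6. The bonds to ask about are C3-C6, then C4-O5. The two members are about the same in the C3-C6 distance, the C4-O5 distance, the share of its change in bond order that C3-C6 has made and the share of its change in bond order that C4-O5 has made, all at the transition state. Within the dimethylcarbamoyl member, at the transition state of the dimethylcarbamoyl member, C3-C6 is further along than C4-O5. As for the place of the saddle point on the path, the transition state is central in both members.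

At the far end of the step, the reaction energy in electronic energy between the separate, relaxed molecules of the two sides at ωB97M-V/def2-TZVP//B3LYP-D3(BJ)/def2-SVP in the gas phase for the dimethylcarbamoyl member, -28.8 kcal/mol, is lower than that for the ethoxy member, -27.3 kcal/mol. For a second reading of the two barriers, the barrier in electronic energy above the separated molecules at B3LYP-D3(BJ)/def2-SVP in the gas phase for the ethoxy member, 15.7 kcal/mol, is higher than that for the dimethylcarbamoyl member, 14.1 kcal/mol.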